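Student: How high is the climb in this step, and what does its transition state look like?

Tutor: Begin with what the forecaster could see, and what not. It had the structures, the list of bonds that change, the level and the medium. It had no energy, no length and no bond order from the calculation. The step as drawn is `C=CC[C@@H]1C[C@@H:3]2[C:7](C(=O)OC)=[CH:1][C@H:6]1[C:9](=O)[O:2]2>>C=CC[C@@H]1C[CH:3]=[C:7](C(=O)OC)[CH:1]=[CH:6]1.O=[C:9]=[O:2]`. As drawn, from left to right, this step is a retro-Diels-Alder loss of carbon dioxide from the bicyclic adduct of a 2-pyrone and an alkene.

Read the reactant slowly. It is built on a six-membered carbon ring. An oxygen, O2, is bonded to C3, and O2 is also bonded to the carbonyl carbon C9. C9 is in turn bonded to C6, so a short bridge spans the ring from C3 to C6. C7 carries the ester group and is double-bonded to C1. The ring carbon next to C6 carries an allyl group, which the drawing leaves untouched.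

Now follow the electrons through the drawing. C6-C9 breaks and C3-O2 breaks, so the bridge leaves as carbon dioxide. C1-C7 drops to a single bond, while C6-C1, C7-C3 and O2-C9 each rise to a double bond. What stays behind is a ring with two double bonds, and the ester group still sits on C7.

Here is how the forecast went. The forecaster reasoned that the ester group on C7 should lower the barrier, since it would stabilise the diene-like character developing at the transition state. The forecaster reasoned that C3-O2 would be the weaker and more polar bond, with O2 able to carry partial negative charge. It expected C3-O2 to stretch further than C6-C9 at the transition state. The forecaster argued that the neighbouring alkene and the ester group should help C6-C9 along, so that this bond would also lengthen considerably. The forecaster pictured a central transition state.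

Now the calculation, and height comes first. What follows is free energy (harmonic, 1 M) at ωB97M-V/def2-TZVP on geometries from B3LYP-D3(BJ)/def2-SVP in the gas phase wherever nothing else is named, with each barrier counted from the minimum at the reactant end of the path. Keeping the structures of the saddle point and of the minima on both sides as B3LYP-D3(BJ)/def2-SVP gave them, the barrier in free energy (harmonic, 1 M) above the minimum at the reactant end of the path in the gas phase is 28.0 kcal/mol at B3LYP-D3(BJ)/def2-SVP, 34.0 kcal/mol at M06-2X/6-311+G(d,p), 32.0 kcal/mol at ωB97X-D/6-311+G(d,p), 35.0 kcal/mol at ωB97X-D/def2-SVP and 34.1 kcal/mol at ωB97M-V/def2-TZVP. The blind forecast of 30.0 kcal/mol for the barrier in free energy (harmonic, 1 M) above the minimum at the reactant end of the path at ωB97M-V/def2-TZVP//B3LYP-D3(BJ)/def2-SVP in the gas phase was 4.1 kcal/mol too low.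

What of a continuum medium around the molecule? Going from the gas phase to the SMD (solvation model based on density) continuum model of acetonitrile at B3LYP-D3(BJ)/def2-SVP, in electronic energy, moves the barrier, counted from the reactant at its lowest located minimum, by 0.8 kcal/mol, which counts as about the same. Going from the gas phase to the SMD (solvation model based on density) continuum model of toluene at B3LYP-D3(BJ)/def2-SVP, in electronic energy, moves the barrier, counted from the reactant at its lowest located minimum, by 0.3 kcal/mol, which counts as about the same. Over the whole step, the calculation arrives at a reaction energy of -12.9 kcal/mol in free energy (harmonic, 1 M) between the minima at the two ends of the path at ωB97M-V/def2-TZVP//B3LYP-D3(BJ)/def2-SVP in the gas phase.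

With the height settled, turn to the structure of the saddle point, which has a single imaginary frequency of 525i cm-1. The carbon-carbon bond that must break stretches from a C6-C9 distance of 1.53 Å at the reactant end of the path to a C6-C9 distance of 1.82 Å at the transition state. The forecast of 2.15 Å for C6-C9 was 0.33 Å too long.

The carbon-oxygen bond that must break stretches from a C3-O2 distance of 1.45 Å at the reactant end of the path to a C3-O2 distance of 2.15 Å at the transition state. The forecast of 2.25 Å for C3-O2 was 0.10 Å too long, which counts as a hit.

Lengths are one measure, and bond orders are another. By bond order is meant the Wiberg bond order in the IAO basis, by charge the IAO charge, at B3LYP-D3(BJ)/def2-SVP. The two breaking bonds stand at C6-C9 with a bond order of 0.55 at the transition state and C3-O2 with a bond order of 0.28. Around the ring, the saddle point has C6-C1 with a bond order of 1.30, C7-C3 with a bond order of 1.37 and C1-C7 with a bond order of 1.37. In the leaving fragment, the optimised structure has O2-C9 with a bond order of 1.52.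

Next, look at the motion across the saddle point. Of the stretching of the two breaking bonds in the imaginary mode, C6-C9 makes up 64%. As for the course of the path, the path runs in one stage, and along the path C3-O2 changes before C6-C9. C3-O2 is further along than C6-C9 at the transition state.

How far has each breaking bond come? C6-C9 has made 40% of its change in bond order at the transition state, and C3-O2 has made 70% of its change in bond order. On average the two breaking bonds stand at 55% of their change in bond order, with a synchronicity of 0.73 at the transition state. The blind forecast that the transition state would be central holds: the saddle point is central.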